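The reaction `c1coc([C:8]([C:4]2=[C:7]([CH3:2])CCCC2)=[O:9])c1>>c1coc(/[C:8](=[C:4]2\CCCC[C:7]2=[CH2:2])[OH:9])c1` turns on two bonds: H2-O9 forms and H2-C2 breaks. H2 starts on the methyl carbon C2, attached to C7, and ends on the carbonyl oxygen O9. The reactant holds a six-membered carbocycle, and a furan ring stands on its carbonyl group. Between the two ends of the hydrogen's path the drawn bonds rearrange: C2-C7 rises to a double bond, C7-C4 drops to a single bond, C4-C8 rises to a double bond and C8-O9 drops to a single bond. The product carries a methylene end on C7 and a hydroxyl group on C8. As drawn, from left to right, this step is a [1,5] sigmatropic shift of hydrogen from a methyl group, cis to the carbonyl group, to the oxygen of an enone or enal, giving a dienol.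

The saddle point of this step and the minima on both sides were optimised at B3LYP-D3(BJ)/def2-SVP in the gas phase. Those structures then stayed as they were, and every other level is a single-point energy on them. B3LYP-D3(BJ)/6-31G(d) has another basis set; B3LYP/6-31G(d) has that basis set and lacks the dispersion term. What happens to the barrier of this step when only the energy evaluation changes? How far does each of these levels stand from the geometry's own, and what barrier does each give? And what of the reaction energy?

Unless something else is named, barriers are counted from the reactant at its lowest located minimum and given in electronic energy, in the gas phase, at B3LYP-D3(BJ)/def2-SVP.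

For the change of basis set, going from B3LYP-D3(BJ)/def2-SVP to B3LYP-D3(BJ)/6-31G(d)//B3LYP-D3(BJ)/def2-SVP, in electronic energy in the gas phase, raises the barrier, counted from the reactant at its lowest located minimum, by 4.2 kcal/mol. For the remaining level, going from B3LYP-D3(BJ)/def2-SVP to B3LYP/6-31G(d)//B3LYP-D3(BJ)/def2-SVP, in electronic energy in the gas phase, raises the barrier, counted from the reactant at its lowest located minimum, by 4.5 kcal/mol.

The barriers themselves come next, beginning where the structures were optimised. The step has a barrier of 27.2 kcal/mol in electronic energy above the reactant at its lowest located minimum at B3LYP-D3(BJ)/def2-SVP in the gas phase. The single-point calculation with the other basis set arrives at a barrier of 31.4 kcal/mol in electronic energy above the reactant at its lowest located minimum at B3LYP-D3(BJ)/6-31G(d)//B3LYP-D3(BJ)/def2-SVP in the gas phase. The last single-point calculation gives a barrier of 31.7 kcal/mol in electronic energy above the reactant at its lowest located minimum at B3LYP/6-31G(d)//B3LYP-D3(BJ)/def2-SVP in the gas phase.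

The two ends of the step, the reactant `CC1=C(C(=O)c2ccco2)CCCC1` and the product `C=C1CCCC/C1=C(/O)c1ccco1`, pose the same question. Where the structures were optimised, the step has an 11.2 kcal/mol reaction energy in electronic energy between the reactant and the product, each at its lowest located minimum at B3LYP-D3(BJ)/def2-SVP in the gas phase. The single-point calculation with the other basis set comes to a 15.7 kcal/mol reaction energy in electronic energy between the reactant and the product, each at its lowest located minimum at B3LYP-D3(BJ)/6-31G(d)//B3LYP-D3(BJ)/def2-SVP in the gas phase. The series closes with a 16.2 kcal/mol reaction energy in electronic energy between the reactant and the product, each at its lowest located minimum at B3LYP/6-31G(d)//B3LYP-D3(BJ)/def2-SVP in the gas phase.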